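`C[C:6]1(C)[O:7][CH:8]=[C:9]1C=O`

What else changes along with the barrier when the group on C9 of this four-membered ring is swapped?

Let us put two members side by side, the formyl member and the methoxy member, as drawn: `C[C:6]1(C)[O:7][CH:8]=[C:9]1C=O>>C[C:6](C)=[C:9](C=O)[CH:8]=[O:7]` and `CO[C:9]1=[CH:8][O:7][C:6]1(C)C>>CO[C:9]([CH:8]=[O:7])=[C:6](C)C`. Every one of the ten reactants holds a four-membered ring of three carbons and one oxygen, and one of those carbons bears two methyl groups. Read the ring atom by atom: C9 is double-bonded to C8, C8 is bonded to O7, O7 to C6, and C6 is bonded to C9.

When I speak of bonds, by bond order is meant the Wiberg bond order in the IAO basis, at B3LYP-D3(BJ)/def2-SVP. In every member O7-C6 breaks, and the ring opens. Then, as drawn, O7-C8 rises to a double bond, C9-C6 rises to a double bond and C8-C9 drops to a single bond. C8 ends as the carbon of an aldehyde group, and C6, still with its two methyl groups, stays attached to C9.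

What differs is one group, the one on C9. That atom belongs to the ring, it is bonded directly to C6, the carbon that gives up O7, and it keeps its group through the reaction. The product `C[C:6](C)=[C:9](C=O)[CH:8]=[O:7]` carries two formyl groups on C9, one of them made from C8 and O7.

Now sort the ten by the atom that joins the group to C9. Oxygen does this in the methoxy and acetoxy members, a halogen in the fluoro and chloro members, and carbon in the other six. Those six divide again. There is the ethyl group; there are the cyano and formyl groups, whose attached carbon carries a multiple bond to nitrogen or oxygen; and there are the phenyl, 4-methoxyphenyl and 4-nitrophenyl groups, attached through a ring of six carbons. The 4-methoxyphenyl and 4-nitrophenyl groups carry a further group on that ring, across from the bond to C9.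

That leaves three things to ask, one at a time. How high is each barrier, does the reaction energy go with it, and how long is the breaking bond at the transition state?

Start with the climb, and with a convention: what follows is electronic energy at ωB97M-V/def2-TZVP on geometries from B3LYP-D3(BJ)/def2-SVP in the gas phase wherever nothing else is named, with each barrier counted from the reactant at its lowest located minimum. The lowest barrier in electronic energy above the reactant at its lowest located minimum at ωB97M-V/def2-TZVP//B3LYP-D3(BJ)/def2-SVP in the gas phase in the series is 22.6 kcal/mol, for the formyl member. The highest barrier in electronic energy above the reactant at its lowest located minimum at ωB97M-V/def2-TZVP//B3LYP-D3(BJ)/def2-SVP in the gas phase in the series is 31.7 kcal/mol, for the methoxy member. Between the two lies a range of 9.1 kcal/mol between the lowest and the highest value of the barrier in electronic energy above the reactant at its lowest located minimum at ωB97M-V/def2-TZVP//B3LYP-D3(BJ)/def2-SVP in the gas phase in the series.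

Where do the others stand? Here is a group with a multiple bond beside one attached through a ring: the barrier in electronic energy above the reactant at its lowest located minimum at ωB97M-V/def2-TZVP//B3LYP-D3(BJ)/def2-SVP in the gas phase for the 4-nitrophenyl member, 27.6 kcal/mol, is higher than that for the cyano member, 25.3 kcal/mol. An oxygen-bound group meets a ring-bound one in the next pair: the barrier in electronic energy above the reactant at its lowest located minimum at ωB97M-V/def2-TZVP//B3LYP-D3(BJ)/def2-SVP in the gas phase for the 4-methoxyphenyl member, 28.6 kcal/mol, is higher than that for the acetoxy member, 27.1 kcal/mol. Then a halogen stands beside the one saturated carbon group: the barrier in electronic energy above the reactant at its lowest located minimum at ωB97M-V/def2-TZVP//B3LYP-D3(BJ)/def2-SVP in the gas phase for the chloro member, 28.5 kcal/mol, is lower than that for the ethyl member, 29.6 kcal/mol. The remaining halogen comes with a 29.6 kcal/mol barrier in electronic energy above the reactant at its lowest located minimum at ωB97M-V/def2-TZVP//B3LYP-D3(BJ)/def2-SVP in the gas phase for the fluoro member. The phenyl group comes with a 28.2 kcal/mol barrier in electronic energy above the reactant at its lowest located minimum at ωB97M-V/def2-TZVP//B3LYP-D3(BJ)/def2-SVP in the gas phase for the phenyl member.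

Now the energy of the whole ring opening, from reactant to product. In rising order of the reaction energy in electronic energy between the separate, relaxed molecules of the two sides at ωB97M-V/def2-TZVP//B3LYP-D3(BJ)/def2-SVP in the gas phase: the fluoro member, -27.4 kcal/mol; the acetoxy member, -25.0 kcal/mol; the chloro member, -21.9 kcal/mol, and the methoxy member, -21.1 kcal/mol, about the same; the cyano member, -19.4 kcal/mol, and the ethyl member, -18.7 kcal/mol, about the same; the 4-methoxyphenyl member, -17.1 kcal/mol, and the phenyl member, -16.7 kcal/mol, about the same; the 4-nitrophenyl member, -15.5 kcal/mol, and the formyl member, -14.6 kcal/mol, about the same. Does the reaction energy go along with the barrier here? Among the ten members, in twenty-two of the thirty-two pairs that differ in both, the lower barrier in electronic energy above the reactant at its lowest located minimum at ωB97M-V/def2-TZVP//B3LYP-D3(BJ)/def2-SVP in the gas phase goes with the higher reaction energy between the separate, relaxed molecules of the two sides, in the other ten with the lower: the two do not go one way together; in three further pairs the barrier differs though the reaction energy does not.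

Now to the transition state itself. How long is O7-C6 there? For the two groups with a multiple bond, the optimised structures have an O7-C6 distance of 2.13 Å at the transition state of the formyl member and an O7-C6 distance of 2.10 Å at the transition state of the cyano member. With oxygen on C9, the calculation finds an O7-C6 distance of 2.06 Å at the transition state of the methoxy member and an O7-C6 distance of 2.09 Å at the transition state of the acetoxy member. The halogens come with an O7-C6 distance of 2.06 Å at the transition state of the fluoro member and an O7-C6 distance of 2.07 Å at the transition state of the chloro member. The three groups with a ring of six carbons have an O7-C6 distance of 2.08 Å at the transition state of the phenyl member, an O7-C6 distance of 2.08 Å at the transition state of the 4-methoxyphenyl member and an O7-C6 distance of 2.10 Å at the transition state of the 4-nitrophenyl member. The saturated carbon group comes with an O7-C6 distance of 2.07 Å at the transition state of the ethyl member.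

And where on the path does the transition state stand? The transition state of the formyl member is late, and the transition state of the 4-nitrophenyl member is late. For two of the others, the transition state of the methoxy member is central, and the transition state of the cyano member is central.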